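Two bonds have to be made in `CO/[CH:1]=[CH:4]/CCC/[CH:3]=[C:7](\C(F)(F)F)[CH:9]=[CH2:5]>>CO[C@@H:1]1[CH2:5][CH:9]=[C:7](C(F)(F)F)[C@H:3]2CCC[C@H:4]21`: C5-C1 and C3-C4. Does anything have to be broken? Nothing comes apart outright: C1-C4 drops to a single bond, as do C7-C3 and C5-C9, and C9-C7 rises to a double bond. The step drawn here, read from left to right, is an intramolecular Diels-Alder reaction.

What do the drawn atoms carry? C1 bears the methoxy group, C7 bears the trifluoromethyl group, and three methylene carbons link C3 and C4. The product has a six-membered ring of C1, C5, C9, C7, C3 and C4, fused at C3-C4 to a five-membered ring that holds those methylene carbons.

Where does the saddle point come from? It and the minima on both sides were optimised at B3LYP-D3(BJ)/def2-SVP, and at the saddle point the ring fusion is cis. Every other level here is a single point on those geometries. A sceptic now has two questions. How high is the barrier of this step? And how far does that number differ from one level to another? Before any energy can be quoted, its terms have to be fixed: unless something else is named, an energy here is an electronic energy at B3LYP-D3(BJ)/def2-SVP in the gas phase, and a barrier is counted from the reactant at its lowest located minimum.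

The shifts come before the barriers, one level at a time. Begin with the level that has another basis set: set against B3LYP-D3(BJ)/def2-SVP, B3LYP/6-31G(d)//B3LYP-D3(BJ)/def2-SVP raises the barrier, counted from the reactant at its lowest located minimum, by 6.6 kcal/mol, both in electronic energy in the gas phase (this shift includes the effect of dropping the dispersion correction). Next comes another functional on the basis set of the optimisation: set against B3LYP-D3(BJ)/def2-SVP, PBE0-D3(BJ)/def2-SVP//B3LYP-D3(BJ)/def2-SVP lowers the barrier, counted from the reactant at its lowest located minimum, by 2.1 kcal/mol, both in electronic energy in the gas phase. The remaining level has both another functional and another basis set: set against B3LYP-D3(BJ)/def2-SVP, M06-2X/def2-TZVP//B3LYP-D3(BJ)/def2-SVP raises the barrier, counted from the reactant at its lowest located minimum, by 5.6 kcal/mol, both in electronic energy in the gas phase.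

What, then, are the barriers themselves? Take them in the same order of levels, with the level of the optimisation at the head. The calculation gives a barrier of 22.6 kcal/mol in electronic energy above the reactant at its lowest located minimum at B3LYP-D3(BJ)/def2-SVP in the gas phase. Then comes a barrier of 29.2 kcal/mol in electronic energy above the reactant at its lowest located minimum at B3LYP/6-31G(d)//B3LYP-D3(BJ)/def2-SVP in the gas phase. Next stands a barrier of 20.5 kcal/mol in electronic energy above the reactant at its lowest located minimum at PBE0-D3(BJ)/def2-SVP//B3LYP-D3(BJ)/def2-SVP in the gas phase. The remaining single point brings a barrier of 28.2 kcal/mol in electronic energy above the reactant at its lowest located minimum at M06-2X/def2-TZVP//B3LYP-D3(BJ)/def2-SVP in the gas phase.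

One more thing has to be known: what separates the two ends of the step, the open chain and the two fused rings? In the same order, the step has a reaction energy of -37.5 kcal/mol in electronic energy between the separate, relaxed molecules of the two sides at B3LYP-D3(BJ)/def2-SVP in the gas phase. Then comes a reaction energy of -33.1 kcal/mol in electronic energy between the separate, relaxed molecules of the two sides at B3LYP/6-31G(d)//B3LYP-D3(BJ)/def2-SVP in the gas phase. Next stands a reaction energy of -47.7 kcal/mol in electronic energy between the separate, relaxed molecules of the two sides at PBE0-D3(BJ)/def2-SVP//B3LYP-D3(BJ)/def2-SVP in the gas phase. The remaining single point brings a reaction energy of -38.0 kcal/mol in electronic energy between the separate, relaxed molecules of the two sides at M06-2X/def2-TZVP//B3LYP-D3(BJ)/def2-SVP in the gas phase.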